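Which bonds have to be made and broken in `N#Cc1cccc([CH2:7][OH:3])c1.CC(C)[CH:4]=[O:8]>>N#Cc1cccc([CH:7]=[O:3])c1.CC(C)[CH2:4][OH:8]`? H7-C4 and H3-O8 form; H7-C7 and O3-H3 break.

As drawn, from left to right, this step is an uncatalysed transfer of two hydrogens from an alcohol to a carbonyl group.

What are the two molecules? The alcohol `N#Cc1cccc([CH2:7][OH:3])c1` is built on a six-membered benzene ring. That ring carries a cyano group and, meta to it, the carbon C7. The carbonyl partner `CC(C)[CH:4]=[O:8]` is an aldehyde, and its carbonyl carbon is C4.

What sits at the reacting atoms of the alcohol? C7 bears the ring, O3 and two hydrogens. One of these hydrogens is H7, and the other carries no label and stays on C7 on both sides of the reaction. O3 bears C7 and H3, which makes it the oxygen of a hydroxyl group.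

What sits at the reacting atoms of the aldehyde? C4 bears one unnamed hydrogen, an isopropyl group and O8. O8 is drawn double to C4 and carries no hydrogen.

Where does each hydrogen go? H7 passes from carbon to carbon, from C7 to C4. H3 passes from oxygen to oxygen, from O3 to O8. As drawn, no third molecule takes part.

What happens to the two carbon-oxygen bonds? C7-O3 rises to a double bond. C4-O8 drops to a single bond.

What is new in the products? In the aldehyde `N#Cc1cccc([CH:7]=[O:3])c1`, C7 now bears the ring, a single hydrogen and a doubly bonded O3. In the alcohol `CC(C)[CH2:4][OH:8]`, C4 now bears the former H7 beside its original hydrogen, and O8 bears the former H3.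

Barriers from the separated molecules, in electronic energy, in the gas phase, on geometries optimised at B3LYP-D3(BJ)/def2-SVP.

This step's barrier reads 16.9 kcal/mol at B3LYP-D3(BJ)/def2-SVP and 21.1 kcal/mol at B3LYP-D3(BJ)/def2-TZVP, a move by +4.2 kcal/mol.

That move has a median of +5.4 kcal/mol in its class (38 steps computed alike) and runs from +4.4 kcal/mol to +6.1 kcal/mol in eight of ten: this step lies under the lower end of that span.

The barrier at B3LYP-D3(BJ)/def2-SVP with the class's median added came within 1.0 kcal/mol of the barrier at B3LYP-D3(BJ)/def2-TZVP in eight of ten or more of these steps: allow for as much on a next step of the class.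

For this step the sum is 22.3 kcal/mol and the barrier at B3LYP-D3(BJ)/def2-TZVP 21.1 kcal/mol: 1.2 kcal/mol apart, outside the allowance.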